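The reactant end of the path holds two molecules, an azide and an alkene, and the drawing of the step, with its reacting atoms labelled, is `Clc1ccc([N:8]=[N+:4]=[N-:2])cc1.C[CH:3]=[CH2:1]>>C[C@H:3]1[N:8](c2ccc(Cl)cc2)[N:4]=[N:2][CH2:1]1`. As drawn, from left to right, this step is a 1,3-dipolar cycloaddition of an azide to an alkene.

In the azide a chain of three nitrogens hangs from the benzene ring: N8 is bonded to the ring, N4 stands in the middle with the formal positive charge, and N2 stands at the open end with the formal negative charge. Chlorine stands on the ring para to N8. In the alkene, C3 bears the methyl group and a hydrogen, and it is double-bonded to C1, a methylene end.

Setting the two sides of the drawing against each other, two bonds form, N8-C3 and N2-C1. N8 and N2 are the ends of the nitrogen chain, and C3 and C1 are the two alkene carbons, so a ring closes. The product as drawn is a five-membered ring of three nitrogens and two carbons, and it carries no formal charges. Within it, N8 bears the aryl group, C3 keeps the methyl group and is a stereocentre, and N2 and N4 are joined by a double bond. C3-C1 drops to a single bond, and N8-N4 drops to a single bond. Only this pairing of the ends, N8 with C3 and N2 with C1, is discussed here.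

The drawing leaves three matters open: where on the path the transition state lies, how high it stands, and how far the forming bonds have come there. Two conventions apply to what comes next. Unless something else is named, barriers are counted from the complex of the two partners and given in electronic energy, in the gas phase, at B3LYP-D3(BJ)/def2-SVP. The charges are IAO charges and the bond orders are of Wiberg's kind, in the IAO basis.

The pairs to watch along the path are N8 with C3 and N2 with C1. The point at 3% of the stretch of the path in which the bonds change has an electronic energy at B3LYP-D3(BJ)/def2-SVP in the gas phase of 9.7 kcal/mol above the complex of the two partners, with 2.56 Å for N8-C3 (bond order 0.05), 2.59 Å for N2-C1 (0.06).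

Where does the transition state lie? The transition state lies at 43% of the stretch of the path in which the bonds change. How high does it stand? The calculation finds a barrier of 18.3 kcal/mol at B3LYP-D3(BJ)/def2-SVP in the gas phase, in electronic energy, above the complex of the two partners. Beside it stands a barrier of 23.4 kcal/mol at ωB97M-V/def2-TZVP//B3LYP-D3(BJ)/def2-SVP in the gas phase, in electronic energy, above the complex of the two partners.

How far have the two forming bonds come at the transition state? Early or late is judged here by the bond orders: on average the two forming bonds have come 35% of their way at the transition state (early under 40%, late over 60%), which makes it early; the place on the way, in per cent of the stretch, is a second measure. Along the path the bonds change in one stage.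

The bonds to read again are N8-C3 and N2-C1. The point at 50% of the stretch of the path in which the bonds change has an electronic energy at B3LYP-D3(BJ)/def2-SVP in the gas phase of 17.8 kcal/mol above the complex of the two partners, with 2.16 Å for N8-C3 (bond order 0.36), 2.02 Å for N2-C1 (0.48). The point at 50% of that stretch is not the path's end: its energy stands 40.7 kcal/mol above the minimum at the product end of the path. The calculation gives the step a -22.9 kcal/mol reaction energy at B3LYP-D3(BJ)/def2-SVP in the gas phase, in electronic energy, between the minima at the two ends of the path.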